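Two neighbouring carbons carry this step, and the drawing shows what sits on them: `CC(=O)OC[CH2:5][C:1](C)(C)[S@@:7](C)=[O:6]>>CC(=O)OC[CH:5]=[C:1](C)C.C[S:7][OH:6]`. C1 bears no hydrogen at all. It holds two methyl groups, C5 and the sulfur S7. S7 in turn carries a methyl group of its own and the oxygen O6. C5 next door bears H5 and a second hydrogen, and its remaining bond leads to a methylene group that carries the ester group through oxygen. The ester group stands at the far end of the chain and has no reacting atom in it.

On the right of the arrow the same atoms are arranged differently. The carbon fragment `CC(=O)OC[CH:5]=[C:1](C)C` keeps the ester group, and the sulfur fragment is `C[S:7][OH:6]`, with the former H5 now on O6. As drawn, from left to right, this step is a sulfoxide syn elimination. H5-O6 forms, while H5-C5 and C1-S7 break. C5-C1 rises to a double bond, and S7-O6 drops to a single bond.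

A synthetic chemist wants numbers for that change. How high is the barrier, and what is the energy balance between the separate molecules of the two sides? Any barrier quoted in a paper also raises another question: how far does the number differ when the same structures are scored at another level?

The saddle point and the minima on both sides were optimised at B3LYP-D3(BJ)/def2-SVP, and the frequencies come from that level too. Every other level here is a single-point energy on those geometries. What follows is electronic energy at B3LYP-D3(BJ)/def2-SVP in the gas phase, with each barrier counted from the reactant at its lowest located minimum, wherever nothing else is named. For the step itself the calculation finds a barrier that comes to 21.9 kcal/mol above the reactant at its lowest located minimum, in electronic energy at B3LYP-D3(BJ)/def2-SVP in the gas phase. The energy balance of the step is a reaction energy that comes to 12.4 kcal/mol between the separate, relaxed molecules of the two sides, in electronic energy at B3LYP-D3(BJ)/def2-SVP in the gas phase.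

Now the atoms stay where they are and only the scoring changes. The next level has the same basis set in its name. What comes out for the barrier? On those geometries the calculation yields a barrier that comes to 24.2 kcal/mol above the reactant at its lowest located minimum, in electronic energy at PBE0-D3(BJ)/def2-SVP//B3LYP-D3(BJ)/def2-SVP in the gas phase. For the balance of the step it yields a reaction energy that comes to 16.7 kcal/mol between the separate, relaxed molecules of the two sides, in electronic energy at PBE0-D3(BJ)/def2-SVP//B3LYP-D3(BJ)/def2-SVP in the gas phase. With B3LYP-D3(BJ)/def2-SVP as the reference, PBE0-D3(BJ)/def2-SVP//B3LYP-D3(BJ)/def2-SVP gives a barrier, counted from the reactant at its lowest located minimum, that is 2.3 kcal/mol higher, in electronic energy in the gas phase.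

The same basis set appears once again in the level after that, with another functional. How high is the barrier there? Here the step shows a barrier that comes to 26.9 kcal/mol above the reactant at its lowest located minimum, in electronic energy at ωB97X-D/def2-SVP//B3LYP-D3(BJ)/def2-SVP in the gas phase. Its balance stands as a reaction energy that comes to 12.4 kcal/mol between the separate, relaxed molecules of the two sides, in electronic energy at ωB97X-D/def2-SVP//B3LYP-D3(BJ)/def2-SVP in the gas phase. With B3LYP-D3(BJ)/def2-SVP as the reference, ωB97X-D/def2-SVP//B3LYP-D3(BJ)/def2-SVP gives a barrier, counted from the reactant at its lowest located minimum, that is 5.0 kcal/mol higher, in electronic energy in the gas phase.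

The remaining level carries a different functional and a different basis set from the geometry's own level. How high is the barrier with that pair? On the same geometries the calculation arrives at a barrier that comes to 34.0 kcal/mol above the reactant at its lowest located minimum, in electronic energy at ωB97M-V/def2-TZVP//B3LYP-D3(BJ)/def2-SVP in the gas phase. The balance of the step reads as a reaction energy that comes to 18.1 kcal/mol between the separate, relaxed molecules of the two sides, in electronic energy at ωB97M-V/def2-TZVP//B3LYP-D3(BJ)/def2-SVP in the gas phase. With B3LYP-D3(BJ)/def2-SVP as the reference, ωB97M-V/def2-TZVP//B3LYP-D3(BJ)/def2-SVP gives a barrier, counted from the reactant at its lowest located minimum, that is 12.1 kcal/mol higher, in electronic energy in the gas phase.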